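I start with what is drawn. `CC/[CH:2]=[N+:8](/C)[O-:3]` has an ethyl group on C2, a methyl group on N8, and O3 bonded to N8. `C[C:7](C(=O)C(F)(F)F)=[CH2:6]` has a bare methylene end, C6. Its other alkene carbon, C7, carries a methyl group and the trifluoroacetyl group. C7 is the substituted carbon.

I see two ways of joining these molecules. One is `CC/[CH:2]=[N+:8](/C)[O-:3].C[C:7](C(=O)C(F)(F)F)=[CH2:6]>>CC[C@@H:2]1[N:8](C)[O:3][C@@:7](C)(C(=O)C(F)(F)F)[CH2:6]1`. There C2-C6 and O3-C7 are the new bonds. The other is `CC/[CH:2]=[N+:8](/C)[O-:3].C[C:7](C(=O)C(F)(F)F)=[CH2:6]>>CC[C@@H:2]1[N:8](C)[O:3][CH2:6][C@@:7]1(C)C(=O)C(F)(F)F`. There C2-C7 and O3-C6 are the new bonds. Either way, C2-N8 drops to a single bond and C6-C7 drops to a single bond. Either way, the product has a ring of five atoms. Each connection also comes in an endo and an exo form, with the trifluoroacetyl group as the reference group. That makes four paths, and I name them by the position of C7: endo at oxygen, endo at carbon, exo at oxygen and exo at carbon.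

What should their order be? The forecaster mistook C2 for the nucleophilic end of the dipole, which in a nitrone is the oxygen, O3. The forecaster reasoned that C6 would be the electrophilic end of the alkene. The forecaster expected that C2 would bond to C6 and that O3 would close onto C7. The forecaster argued that a bond from C2 to C7 would join two substituted carbons. The forecaster expected that both paths with the substituted carbon at oxygen would lie below both paths with it at carbon. The forecaster reasoned that the methyl group on C7 would take the endo position. The forecaster judged that the exo form would lie lower within each pair. The forecaster expected that the endo path at carbon would have the highest barrier of the four.

The setting, unless another is named: electronic energy, ωB97M-V/def2-TZVP//B3LYP-D3(BJ)/def2-SVP, the gas phase, with a barrier measured from the separated molecules. On the order of the four barriers, the blind forecast that the barriers would rise in the order the exo substituted carbon at oxygen path, the endo substituted carbon at oxygen path, the exo substituted carbon at carbon path and the endo substituted carbon at carbon path does not hold: in rising order of the barrier in electronic energy above the separated molecules at ωB97M-V/def2-TZVP//B3LYP-D3(BJ)/def2-SVP in the gas phase: the endo substituted carbon at carbon path, 6.3 kcal/mol, and the endo substituted carbon at oxygen path, 6.8 kcal/mol, about the same; the exo substituted carbon at carbon path, 10.3 kcal/mol; the exo substituted carbon at oxygen path, 11.4 kcal/mol.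

I stay with the two endo paths for a moment. The barrier in electronic energy above the separated molecules at ωB97M-V/def2-TZVP//B3LYP-D3(BJ)/def2-SVP in the gas phase of the endo substituted carbon at oxygen path and that of the endo substituted carbon at carbon path lie 0.5 kcal/mol apart, which counts as about the same. The endo substituted carbon at carbon path and the endo substituted carbon at oxygen path lie too close to name a winner.

Now I set an exo path beside them. The barrier in electronic energy above the separated molecules at ωB97M-V/def2-TZVP//B3LYP-D3(BJ)/def2-SVP in the gas phase of the endo substituted carbon at carbon path lies 4.0 kcal/mol below that of the exo substituted carbon at carbon path. Across the four paths I get a range of 5.1 kcal/mol between the lowest and the highest value of the barrier in electronic energy above the separated molecules at ωB97M-V/def2-TZVP//B3LYP-D3(BJ)/def2-SVP in the gas phase in the series.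

Next I look inside the transition states. In all four, the carbonyl group on C7 is s-cis. What differs is the pair of forming bonds. The bond orders are of Wiberg's kind, in the IAO basis, at B3LYP-D3(BJ)/def2-SVP.

I take the endo path at oxygen now. C2-C6 has covered 50% of the way to its product bond order at the transition state of the endo substituted carbon at oxygen path, and O3-C7 has covered 19% of the way to its product bond order. C2-C6 is further along than O3-C7 at the transition state of the endo substituted carbon at oxygen path. This path comes to a synchronicity of 0.56 at the transition state of the endo substituted carbon at oxygen path. Where on the path does it stand? The transition state of the endo substituted carbon at oxygen path is early.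

Its exo partner is next. C2-C6 has covered 50% of the way to its product bond order at the transition state of the exo substituted carbon at oxygen path, and O3-C7 has covered 26% of the way to its product bond order. At the transition state of the exo substituted carbon at oxygen path, C2-C6 is further along than O3-C7. Here I read a synchronicity of 0.69 at the transition state of the exo substituted carbon at oxygen path. The transition state of the exo substituted carbon at oxygen path is early.

Now I switch to the other connection, with the endo path at carbon. C2-C7 has covered 21% of the way to its product bond order at the transition state of the endo substituted carbon at carbon path, and O3-C6 has covered 62% of the way to its product bond order. O3-C6 is further along than C2-C7 at the transition state of the endo substituted carbon at carbon path. I note a synchronicity of 0.51 at the transition state of the endo substituted carbon at carbon path. The transition state of the endo substituted carbon at carbon path is central.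

One path remains, the exo path at carbon. C2-C7 has covered 28% of the way to its product bond order at the transition state of the exo substituted carbon at carbon path, and O3-C6 has covered 57% of the way to its product bond order. At the transition state of the exo substituted carbon at carbon path, C2-C7 is less advanced than O3-C6. Its transition state shows a synchronicity of 0.67 at the transition state of the exo substituted carbon at carbon path. The transition state of the exo substituted carbon at carbon path is central.

I finish with the four products. In rising order of the reaction energy in electronic energy between the separate, relaxed molecules of the two sides at ωB97M-V/def2-TZVP//B3LYP-D3(BJ)/def2-SVP in the gas phase: the endo substituted carbon at oxygen path, -31.2 kcal/mol, and the exo substituted carbon at oxygen path, -30.3 kcal/mol, about the same; the endo substituted carbon at carbon path, -26.5 kcal/mol, and the exo substituted carbon at carbon path, -25.6 kcal/mol, about the same. Does the reaction energy go along with the barrier here? Among the four paths, in two of the three pairs that differ in both, the lower barrier in electronic energy above the separated molecules at ωB97M-V/def2-TZVP//B3LYP-D3(BJ)/def2-SVP in the gas phase goes with the higher reaction energy between the separate, relaxed molecules of the two sides, in the other one with the lower: the two do not go one way together; in two further pairs the barrier differs though the reaction energy does not.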